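`CC(=O)[CH:7]=[N+:2]=[N-:6].NC(=O)[CH:4]=[CH2:1]`

An acetyl group sits on C7 and a primary amide group on C4 in the step `CC(=O)[CH:7]=[N+:2]=[N-:6].NC(=O)[CH:4]=[CH2:1]>>CC(=O)[C@@H:7]1[N:2]=[N:6][CH2:1][C@H:4]1C(N)=O`. Each of these two carbons carries one hydrogen in the reactants, and each keeps it in the product. C7 is the carbon end of a diazo group, with the central nitrogen N2 bearing the formal positive charge and the terminal nitrogen N6 the formal negative charge. The carbonyl carbon of the acetyl group is bonded directly to C7 and stands outside the bonds that change. C4 is the substituted end of a carbon-carbon double bond; the other end, C1, is a methylene end with two hydrogens. The amide carbonyl carbon is bonded directly to C4 and also stands outside the bonds that change.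

Reading across to the product, the ends of the two partners pair in one definite way: the diazo carbon joins the amide-bearing carbon, and the terminal nitrogen joins the methylene end. Two bonds form, C7-C4 and N6-C1, and none is drawn as breaking. C7-N2 drops to a single bond, and C4-C1 drops to a single bond. N2-N6 is drawn as a double bond on both sides. Neither N2 nor N6 bears a formal charge in the product. The product is a five-membered ring of three carbons and two nitrogens, running C7, N2, N6, C1, C4 and back to C7. The acetyl and amide groups stand on the neighbouring ring carbons C7 and C4, and both of these are stereocentres as drawn. No hydrogen moves, and both carbonyl groups stand unchanged. The drawn structures place the two new bonds in the same step and give no sequence for them. At the saddle point the reacting atoms C7, N2, N6, C1 and C4 form a ring of five atoms.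

Energies are electronic, at B3LYP-D3(BJ)/def2-SVP; the barrier is counted from the complex of the two partners; each number in a solvent rests on single points at the gas-phase geometries and is set against the gas phase; 0.5 kcal/mol or less counts as about the same. For this step the calculation gives a barrier of 21.3 kcal/mol in the gas phase. In acetonitrile the conductor-like model raises the barrier by 0.1 kcal/mol and SMD lowers it by 0.9 kcal/mol: the first counts as about the same as in the gas phase. In toluene the conductor-like model raises the barrier by 0.1 kcal/mol and SMD lowers it by 0.4 kcal/mol: both count as about the same as in the gas phase. Acetonitrile and toluene leave the barrier about where the other does, 0.0 kcal/mol apart, both in the conductor-like model. Charges are IAO charges. The labelled atoms are the diazo carbon C7, the two diazo nitrogens N2 and N6, the amide-bearing carbon C4 and the methylene end C1: C7-C4 and N6-C1 form, C7-N2 and C4-C1 each drop to a single bond, and N2-N6 is drawn as a double bond on both sides. At the transition state the labelled atoms bear 0.24 e less charge, signs aside, than at the reactant end of the path. Take 100 steps computed alike whose labelled atoms bear over 0.10 e less charge, signs aside, at the transition state: acetonitrile in the conductor-like model lowers the barrier in 31 of them, leaves it about the same in 35 and raises it in 34; this step is among the 35 with about the same barrier; in SMD acetonitrile lowers this step's barrier.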